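Start with the groups at the reacting atoms, as you can read them from the drawing: `CC(=O)N(C)c1ccc[c:9]([C:7](=O)[N:8]=[N+:3]=[N-:1])c1>>CC(=O)N(C)c1ccc[c:9]([N:8]=[C:7]=O)c1.[N:3]#[N:1]`. What sits on them? C9 is a carbon of the benzene ring, and its substituent begins with C7. C7 is a carbonyl carbon: it holds an oxygen by a double bond, with C9 on one side and N8 on the other. N8 is the inner end of the azide chain N8, N3, N1, with a formal plus charge on N3 and a formal minus charge on N1. What stands next to C9 in the ring? Its two ring neighbours carry hydrogen only. Two ring bonds away from C9, in the meta position, sits an amide nitrogen bonded directly to the ring, and it carries a methyl group and an acetyl group. So the reactant `CC(=O)N(C)c1cccc(C(=O)N=[N+]=[N-])c1` is an acyl azide with that amide group on its ring. As drawn, from left to right, this step is a Curtius rearrangement.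

What comes out? One molecule gives two: the aryl isocyanate `CC(=O)N(C)c1ccc[c:9]([N:8]=[C:7]=O)c1` and dinitrogen, `[N:3]#[N:1]`. Now compare the two sides of the drawing, bond by bond. C9-C7 breaks. N8-N3 breaks. C9-N8 forms, a new bond, so the ring carbon now carries nitrogen where it carried carbon. C7-N8 rises to a double bond, and C7 keeps its oxygen, so the chain on the ring now runs from C9 through N8 and C7 to that oxygen. N3-N1 rises to a triple bond, and N3 and N1 leave the molecule as dinitrogen, with the formal charges gone from the drawing. How many bonds is that? Two bonds break, one forms, and two more change their order. And what stays as it was? The benzene ring and the amide group with its methyl and acetyl groups appear on the product side just as on the reactant side. So you have three forming and breaking bonds, two of them at N8, and you can now ask where on the path from the acyl azide to the isocyanate the saddle point of this step stands.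

At B3LYP-D3(BJ)/def2-SVP in the gas phase: electronic energies, counted from the minimum at the reactant end of the path; a bond's progress is the share made of its change in Wiberg bond order between the path's two ends. This step's barrier is 40.9 kcal/mol and its reaction energy -46.9 kcal/mol. The saddle point has C9-N8 at 2.12 Å (bond order 0.18), C9-C7 at 1.56 Å (bond order 0.80) and N8-N3 at 1.77 Å (bond order 0.51). 34%: so far, on the mean, the three forming and breaking bonds have come at the saddle point; over 165 steps of the class, computed alike, the median is 35%, and the middle eight tenths run from 33% to 36%: this step lies at the lower edge of that span, within a point of its end. Halved at the median of their reaction energies, -47.7 kcal/mol, these steps show a median of 35% at the saddle points of the more downhill half and of 35% in the other half: within a point of each other: in this class the two halves do not part; this step is of the less downhill half. Beside two other classes computed alike, from the most downhill on, each with its median reaction energy and the median of how far the bonds have come at its saddle points: this step's own class, 165 steps: -47.7 kcal/mol, 35%; 43 steps of the kind a retro-Diels-Alder loss of an alkene from a bicyclooctadiene to an arene: -10.3 kcal/mol, 50%; 128 steps of the kind a loss of dihydrogen from a five-membered ring (a 1,4-elimination across the ring): +10.1 kcal/mol, 47%. Within 2 points of the median of this step's class: there lie eight of ten or more of its steps, and so much a next step of the class has to allow for. With the geometries unchanged, a better level, ωB97M-V/def2-TZVP, gives this step a barrier of 31.7 kcal/mol and a reaction energy of -54.7 kcal/mol. At ωB97M-V/def2-TZVP the median reaction energy for this step's class would be about -56 kcal/mol in place of -47.7 kcal/mol.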